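Which bonds change when diazoacetone meets dimethylcyanamide, and how high is the barrier of that step?

At the saddle point the reacting atoms form a ring of five, and all of them can be found in the reaction as drawn: `CC(=O)[CH:1]=[N+:8]=[N-:4].CN(C)[C:5]#[N:3]>>CC(=O)[C@@H:1]1[N:8]=[N:4][N:3]=[C:5]1N(C)C`.

The step drawn here, read from left to right, is a 1,3-dipolar cycloaddition of a diazo compound to a nitrile.

Take the two molecules in turn. The diazo compound offers a chain of three reacting atoms: C1, N8 and N4. C1 carries one hydrogen and an acetyl group, bonded through the carbonyl carbon. C1 is double-bonded to N8, and N8 is double-bonded to the end atom N4. The formal charges are drawn as plus on N8 and minus on N4.

The nitrile offers two reacting atoms, C5 and N3, joined by a triple bond. C5 carries a dimethylamino group, bonded through its nitrogen, and N3 has no other substituent. This molecule is drawn with no formal charges.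

Two bonds form, and each joins one molecule to the other. C1-C5 forms between the diazo carbon and the nitrile carbon. N4-N3 forms between the end nitrogen of the chain and the nitrile nitrogen.

The bonds already present change as well. C1-N8 drops to a single bond. C5-N3 drops from a triple to a double bond. N8-N4 is drawn double on both sides of the arrow.

What is new in the product is a five-membered ring of two carbons and three nitrogens, with no formal charges on it. C1 is now a saturated ring carbon, drawn as a stereocentre, that bears its hydrogen and acetyl group. C5 is a ring carbon bearing the dimethylamino group, and the three nitrogens bear nothing beyond their ring bonds.

Both barriers count from the separated molecules, at B3LYP-D3(BJ)/def2-SVP, with geometries and harmonic frequencies of that level, as ideal gases at 298.15 K and 1 atm each; in this class two molecules meet at the saddle point. Added here are the changes in zero-point energy and thermal enthalpy and the entropy term, which is minus the temperature times the change in entropy. This reaction's barrier: 19.9 kcal/mol in electronic energy, 34.7 kcal/mol in free energy; the correction is +14.8 kcal/mol. The entropy term alone comes to +14.2 kcal/mol: at the saddle point two molecules move as one unit, and free motion has turned into vibration. 47 reactions of the class are counted: their median correction is +13.9 kcal/mol, and four of five run from +12.7 kcal/mol to +14.6 kcal/mol; here it lies over that range. What to try on a further reaction of the class: add 13.9 kcal/mol, allow a margin of 1.2 kcal/mol; at least four cases in five stayed inside that. This reaction's own sum, 33.8 kcal/mol, misses the computed 34.7 kcal/mol by 0.9 kcal/mol: inside the margin; the margin is the longer of that range's two sides from the median, so a reaction beyond the end nearer the median can still lie inside it.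

How often such an estimate holds was counted on some computed cases of the class; for further cases it may hold less often.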